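Begin with me at the reactant end of the path, before any bond has started to change, and look at the reaction as drawn: `FC(F)(F)c1ccc([N:6]=[N+:9]=[N-:2])cc1.CC[C:8]#[C:5]C>>CC[c:8]1[n:2][n:9][n:6](-c2ccc(C(F)(F)F)cc2)[c:5]1C`. As drawn, from left to right, this step is a 1,3-dipolar cycloaddition of an azide to an alkyne.

What do you have on the left? Two separate molecules. Take the azide, `[N-:2]=[N+:9]=[N:6]c1ccc(C(F)(F)F)cc1`. It is a chain of three nitrogens, N6, N9 and N2, attached to a benzene ring through N6. As drawn, a double bond joins N6 to N9 and another joins N9 to N2. N9 carries the formal plus charge, and the end atom N2 carries the formal minus charge.

What sits on these atoms? N6 bears the aryl ring directly, and the trifluoromethyl group stands on that ring, para to N6. N9 and N2 bear no substituent.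

Now the partner, `C[C:5]#[C:8]CC`, an alkyne with five carbons. Its triple bond, C5-C8, lies inside the chain. C5 bears a methyl group and C8 bears an ethyl group. Neither of them bears a hydrogen, so each carbon of the triple bond has exactly one substituent, and the two substituents differ by one carbon.

What must happen to reach the right-hand side? Look at the product, `CC[c:8]1[n:2][n:9][n:6](-c2ccc(C(F)(F)F)cc2)[c:5]1C`, a triazole. Two new bonds form: N6-C5 and N2-C8. Read them off the labels. The nitrogen with the aryl ring joins the carbon with the methyl group, and the end nitrogen joins the carbon with the ethyl group. In the product, then, the methyl-bearing C5 stands next to the aryl-bearing N6, and the ethyl-bearing C8 stands next to N2, with C5 and C8 still bonded to each other.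

Does anything break? No bond is lost in this step. N6-N9, N9-N2 and C5-C8 all stay in the product as bonds of the new ring, and the bond order of each goes down between the two ends of the path. The formal charges of the azide are gone from the structure as drawn on the right.

So you have five reacting atoms to watch: the three nitrogens and the two carbons of the triple bond. At the saddle point these atoms form a ring of five atoms.

At B3LYP-D3(BJ)/def2-SVP in the gas phase: electronic energies, counted from the complex of the two partners; a bond's progress is the share made of its change in Wiberg bond order between the path's two ends. The step has a barrier of 21.6 kcal/mol and a reaction energy of -60.8 kcal/mol. The saddle point has N6-C5 at 2.33 Å (bond order 0.22) and N2-C8 at 2.07 Å (bond order 0.34). At the saddle point the two forming bonds have come 22% of their way on the mean; its class, 145 steps computed alike, has a median of 22%, with eight of ten from 21% to 24%: this step lies at that median. These steps split at their median reaction energy, -66.6 kcal/mol: the more downhill half has its saddle points at a median of 21%, the other half at 22%: within a point of each other: in this class the two halves do not part; this step is of the less downhill half. Three classes computed alike, in the order of their median reaction energies, each with that median and with the median of how far the bonds have come at its saddle points: this step's own class, 145 steps: -66.6 kcal/mol, 22%; 43 steps of the kind a retro-Diels-Alder loss of an alkene from a bicyclooctadiene to an arene: -10.3 kcal/mol, 50%; 143 steps of the kind a [2+2] cycloreversion of a beta-lactone to a ketene and a carbonyl compound: +25.4 kcal/mol, 62%. In this step's class the bonds have come within 2 points of the class's median in eight of ten or more of the steps: so much to allow for on a next step of the class.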